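Student: If I change the level of theory, what happens to the barrier of this step?

Tutor: In `CO[C:7](=[S:3])[O:8][c:4]1ccc(C(=O)C(F)(F)F)cc1>>CO[C:7]([S:3][c:4]1ccc(C(=O)C(F)(F)F)cc1)=[O:8]`, the bond to make is C4-S3 and the bond to break is C4-O8. Read the two sides slowly. On the left, C7 carries S3 as a double bond and O8 as a single bond, and O8 links C7 to the ring carbon C4. On the right, S3 is the link to C4, and C7 carries O8 as a double bond. O8-C7 rises to a double bond and C7-S3 drops to a single bond. The methoxy group stays on C7 throughout, and across the ring from C4 stands a ketone bearing a trifluoromethyl group. The step drawn here, read from left to right, is a 1,3 shift of an aryl group from oxygen to sulfur in O-aryl thiono compounds.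

The saddle point and the minima on both sides were optimised at B3LYP-D3(BJ)/def2-SVP. Every other level here is a single-point energy on those same structures. Two things are open. What does each new level do to the barrier? And how high is the barrier at each of them? One convention comes ahead of any figure: what follows is electronic energy at B3LYP-D3(BJ)/def2-SVP in the gas phase, with each barrier counted from the reactant at its lowest located minimum, wherever nothing else is named.

Take the shifts one at a time, each counted from the level of the geometry. Begin with a new basis set on the functional of the geometry: in electronic energy in the gas phase, the change from B3LYP-D3(BJ)/def2-SVP to B3LYP-D3(BJ)/6-31G(d)//B3LYP-D3(BJ)/def2-SVP moves the barrier, counted from the reactant at its lowest located minimum, by 1.0 kcal/mol: the two values count as about the same. Keep that basis set and take a new functional: in electronic energy in the gas phase, the change from B3LYP-D3(BJ)/def2-SVP to M06-2X/6-31G(d)//B3LYP-D3(BJ)/def2-SVP raises the barrier, counted from the reactant at its lowest located minimum, by 4.2 kcal/mol. A third functional now enters on the basis set of the geometry: in electronic energy in the gas phase, the change from B3LYP-D3(BJ)/def2-SVP to ωB97X-D/def2-SVP//B3LYP-D3(BJ)/def2-SVP raises the barrier, counted from the reactant at its lowest located minimum, by 3.3 kcal/mol. That third functional stays for a new basis set: in electronic energy in the gas phase, the change from B3LYP-D3(BJ)/def2-SVP to ωB97X-D/def2-TZVP//B3LYP-D3(BJ)/def2-SVP moves the barrier, counted from the reactant at its lowest located minimum, by 0.9 kcal/mol: the two values count as about the same. The same functional on one further basis set gives the final shift: in electronic energy in the gas phase, the change from B3LYP-D3(BJ)/def2-SVP to ωB97X-D/6-311+G(d,p)//B3LYP-D3(BJ)/def2-SVP moves the barrier, counted from the reactant at its lowest located minimum, by 0.4 kcal/mol: the two values count as about the same.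

Now the barriers themselves, each belonging to its own level, in the same sequence. The starting point is a barrier that comes to 40.1 kcal/mol above the reactant at its lowest located minimum, in electronic energy at B3LYP-D3(BJ)/def2-SVP in the gas phase. Beside it stands a barrier that comes to 39.1 kcal/mol above the reactant at its lowest located minimum, in electronic energy at B3LYP-D3(BJ)/6-31G(d)//B3LYP-D3(BJ)/def2-SVP in the gas phase. Next comes a barrier that comes to 44.3 kcal/mol above the reactant at its lowest located minimum, in electronic energy at M06-2X/6-31G(d)//B3LYP-D3(BJ)/def2-SVP in the gas phase. The third functional brings a barrier that comes to 43.4 kcal/mol above the reactant at its lowest located minimum, in electronic energy at ωB97X-D/def2-SVP//B3LYP-D3(BJ)/def2-SVP in the gas phase. On its second basis set there is a barrier that comes to 41.0 kcal/mol above the reactant at its lowest located minimum, in electronic energy at ωB97X-D/def2-TZVP//B3LYP-D3(BJ)/def2-SVP in the gas phase. The sequence closes with a barrier that comes to 40.5 kcal/mol above the reactant at its lowest located minimum, in electronic energy at ωB97X-D/6-311+G(d,p)//B3LYP-D3(BJ)/def2-SVP in the gas phase.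

You can ask the same thing of the two ends of the path. How far apart in energy are the reactant and the product at each level? The level of the geometry has a reaction energy of -12.8 kcal/mol between the reactant and the product, each at its lowest located minimum, in electronic energy at B3LYP-D3(BJ)/def2-SVP in the gas phase. Then stands a reaction energy of -13.3 kcal/mol between the reactant and the product, each at its lowest located minimum, in electronic energy at B3LYP-D3(BJ)/6-31G(d)//B3LYP-D3(BJ)/def2-SVP in the gas phase. The new functional on that basis set has a reaction energy of -11.5 kcal/mol between the reactant and the product, each at its lowest located minimum, in electronic energy at M06-2X/6-31G(d)//B3LYP-D3(BJ)/def2-SVP in the gas phase. The third functional opens with a reaction energy of -12.5 kcal/mol between the reactant and the product, each at its lowest located minimum, in electronic energy at ωB97X-D/def2-SVP//B3LYP-D3(BJ)/def2-SVP in the gas phase. Its second basis set has a reaction energy of -14.9 kcal/mol between the reactant and the product, each at its lowest located minimum, in electronic energy at ωB97X-D/def2-TZVP//B3LYP-D3(BJ)/def2-SVP in the gas phase. Its third has a reaction energy of -14.9 kcal/mol between the reactant and the product, each at its lowest located minimum, in electronic energy at ωB97X-D/6-311+G(d,p)//B3LYP-D3(BJ)/def2-SVP in the gas phase.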